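`COC(=O)[C:9]1=[C:1](C(F)(F)F)[CH2:8][S:6](=O)(=O)[CH2:4]1>>COC(=O)[C:9]([C:1](C(F)(F)F)=[CH2:8])=[CH2:4].O=[S:6]=O`

`O=[N+]([O-])c1cccc([C:9]2=[C:1](C(F)(F)F)[CH2:8][S:6](=O)(=O)[CH2:4]2)c1>>O=[N+]([O-])c1cccc([C:9]([C:1](C(F)(F)F)=[CH2:8])=[CH2:4])c1.O=[S:6]=O`

As drawn, from left to right, either reaction is a cheletropic loss of sulfur dioxide from a 3-sulfolene to a diene.

The single change between the two structures is the group on C9: the methoxycarbonyl member has an ester group there, and the 3-nitrophenyl member has a benzene ring with a nitro group in the meta position. Each group is attached to C9 through a carbon atom. The rest of the starting material is the same in both. It is a five-membered ring of one sulfur and four carbons, and the sulfur carries two oxygens. Going round the ring, S6 is bonded to C4 and C8, C4 to C9, and C8 to C1. C9 and C1 share the ring's double bond. C4 and C8 are methylene carbons, and C1 carries a trifluoromethyl group.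

In both reactions two bonds break, C8-S6 and C4-S6, and the ring opens as S6 leaves with its two oxygens. As drawn, C8-C1 rises to a double bond, C9-C4 rises to a double bond, and C1-C9 drops to a single bond. The changed group therefore sits on an atom with no breaking bond of its own, next to C4, which is one of the two carbons bonded to S6. The nitro group of the 3-nitrophenyl member stands further off, out on the benzene ring. The products are sulfur dioxide and an open-chain diene with methylene ends at C8 and C4, the trifluoromethyl group on C1 and the changed group on C9.

The barriers are given in electronic energy, in the gas phase; the geometries come from B3LYP-D3(BJ)/def2-SVP for both levels; for either member a barrier is the height above the reactant at its lowest located minimum; which barrier is the lower is said only for gaps over 1.0 kcal/mol.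

At M06-2X/def2-TZVP one finds a barrier of 30.8 kcal/mol for the methoxycarbonyl member and of 31.9 kcal/mol for the 3-nitrophenyl member: the two lie 1.1 kcal/mol apart, and the methoxycarbonyl member has the lower barrier.

At ωB97M-V/def2-TZVP the calculation gives 33.2 kcal/mol for the methoxycarbonyl member and 33.8 kcal/mol for the 3-nitrophenyl member: 0.6 kcal/mol apart, and so too close to call.

Between M06-2X/def2-TZVP and ωB97M-V/def2-TZVP the two barriers move by +2.4 kcal/mol (the methoxycarbonyl member) and +1.9 kcal/mol (the 3-nitrophenyl member); the 3-nitrophenyl member's barrier less the methoxycarbonyl member's makes a gap of +1.1 kcal/mol before the change and of +0.6 kcal/mol after, a move of 0.5 kcal/mol.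

With 397 pairs of 293 reactions of this class counted, barriers move by 2.1 kcal/mol in the median, gaps by 0.2 kcal/mol, each taken without its sign; in eight of ten pairs the gap moves by 0.4 kcal/mol at most; counted over the 240 pairs whose gap is called at M06-2X/def2-TZVP: the same order at ωB97M-V/def2-TZVP in 227, the other order in none, too close to call in 13; the count takes in this pair too.

With a further pair of the class in view, what the gap is at M06-2X/def2-TZVP serves as the estimate at ωB97M-V/def2-TZVP, and eight of ten stay within 0.4 kcal/mol of that; against a gap's 0.2 kcal/mol, a barrier's own median move is 2.1 kcal/mol: twice as much or more; how true either level is lies outside these numbers.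

For this pair the gap's move is 0.5 kcal/mol: beyond the 0.4 kcal/mol that covers eight cases of ten; the order of the two is called at M06-2X/def2-TZVP and too close to call at ωB97M-V/def2-TZVP.

How often such an estimate holds was counted on some computed cases of the class; for further cases it may hold less often.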